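Bonds to make and break, read straight off `CS[C:11]1=[CH:4][C@@:7]2(F)[C:9](=O)[O:3][C@@H:10]1[CH:2]=[CH:8]2>>O=[C:9]=[O:3].CS[c:11]1[cH:10][cH:2][cH:8][c:7](F)[cH:4]1`: C7-C9 and C10-O3 break, and the drawing has no new bond between atoms that start apart.

The step drawn here, read from left to right, is a retro-Diels-Alder loss of carbon dioxide from the bicyclic adduct of a 2-pyrone and an alkyne.

I start by walking round the skeleton of the reactant, `CS[C:11]1=[CH:4][C@:7]2(F)[CH:8]=[CH:2][C@H:10]1[O:3][C:9]2=O`. It holds a six-membered carbocycle. Going round that carbocycle, the atoms run C7, C4, C11, C10, C2, C8. C7 and C10 are the bridgeheads, and three bridges link them. One bridge is C4 and C11, joined by the double bond C4-C11. Another is C8 and C2, joined by the double bond C8-C2. The third bridge is the ester link: C7 is bonded to C9, C9 to O3, and O3 to C10. C9 also carries a carbonyl oxygen, which makes this bridge a lactone tied back into the skeleton.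

Now for what sits at the reacting atoms. C7 is a quaternary carbon: it bears fluorine, and its other three bonds go to C4, C8 and C9. C10 bears a hydrogen, and its other three bonds go to O3, C2 and C11. The methylthio group stands on C11, right next to C10. C4, the neighbour of C7 in the alkene bridge, bears a hydrogen, and so do C2 and C8.

Cut C7-C9 and C10-O3 and the lactone bridge leaves as one molecule, `O=[C:9]=[O:3]`, with C9 keeping both its oxygens. O3-C9, single in the reactant, rises to a double bond in carbon dioxide. What stays behind is the carbocycle, now the benzene ring of `CS[c:11]1[cH:10][cH:2][cH:8][c:7](F)[cH:4]1`. C7-C8, C7-C4, C2-C10 and C10-C11 are drawn single in the reactant and gain double-bond character in that ring. C4-C11 and C8-C2, the double bonds of the reactant, end up as bonds of the same ring. Fluorine stays on C7 and the methylthio group stays on C11, with C4 between them, a meta relationship on the product ring. C10 keeps its hydrogen as a plain ring position. One molecule goes in, two come out.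

Energies are electronic, at B3LYP-D3(BJ)/def2-SVP in the gas phase, counted from the minimum at the reactant end of the path; how far a bond has come means the share made of its change in Wiberg bond order between the path's two ends.

The barrier comes to 15.7 kcal/mol, the reaction energy to -55.8 kcal/mol.

At the saddle point C7-C9 measures 1.78 Å (bond order 0.59) and C10-O3 measures 1.90 Å (bond order 0.47).

At the saddle point the two breaking bonds have come 40% of their way on the mean; its class, 372 steps computed alike, has a median of 39%, with eight of ten from 36% to 41%: this step lies at the upper edge of that span, within a point of its end.

Cut in two at their median reaction energy, -53.4 kcal/mol, these steps stand so: the more downhill half has its saddle points at a median of 39%, the other half at 39%: within a point of each other: in this class the two halves do not part; this step is of the more downhill half.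

From class to class: of the 167 classes computed alike, the third whose median reaction energies are the most downhill (-107.9 kcal/mol to -35.0 kcal/mol) has its classes' saddle points at a median of 26%, the middle third 39%, the third at the uphill end (-7.8 kcal/mol to +38.4 kcal/mol) 51%; this step's class, at -53.4 kcal/mol, is of the first third; for related steps textbooks know this direction, the more downhill the earlier the saddle point, as the Hammond postulate.

In 0 of every 100 steps of this step's class the bond that stands in C7-C9's place is further along at the saddle point than the one in C10-O3's, in 83 the other way round; in 17 the two are level or no call can be made; in this step C10-O3 is the further along.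

Eight of ten or more of the steps of this step's class keep within 3 points of its median; allow for as much on a next step of the class.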